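How close can someone come to this step's barrier and its transition state from the structures alone?

The forecaster could see the two structures and the bonds that change, and it could see no number from the calculation. You can look at the same drawing now: `C1CC1[N+:2](=[CH2:7])[O-:3].C1C[CH:1]=[CH:8]O1>>C1C[C@@H:1]2[CH2:7][N:2](C3CC3)[O:3][C@@H:8]2O1`. As drawn, from left to right, this step is a 1,3-dipolar cycloaddition of a nitrone to an alkene. Partner A is `[CH2:7]=[N+:2]([O-:3])C1CC1`, which bears N2, O3 and C7, and partner B is `[CH:1]1=[CH:8]OCC1`, which bears C1 and C8.

Let us read the drawing slowly. Partner A is drawn with a positive charge on N2 and a negative charge on O3. N2 carries a cyclopropyl group, and C7 is an unsubstituted methylene end. In partner B, C8 carries the ring oxygen, and C1 is the alkene carbon that carries no oxygen. Two bonds form, C7-C1 and O3-C8, and the atoms C7, N2, O3, C8 and C1 then lie in one new ring of five atoms. In the same step C7-N2 and C1-C8 drop to single bonds.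

Now follow the reasoning one link at a time. The forecaster reasoned that the ring oxygen on C8 would push electron density onto C1. It thought that C1 would then reach for C7 as the electrophilic end of the dipole, and that O3 would close onto C8. The forecaster assumed that partner B would be electron rich and unactivated by conjugation. It judged that the filled orbital of partner B and the empty orbital of partner A would govern the interaction. From that the forecaster inferred a value for the barrier above the complex of the two partners.

The geometry came next. The forecaster reasoned that the polarisation would favour the carbon-carbon interaction. It expected C7-C1 to be the shorter distance and O3-C8 to be the longer one, and it inferred a value for each. The forecaster judged that both distances would lie beyond their final bond lengths and short of the edge of contact. The forecaster concluded that the transition state would be central.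

Let me fix the terms before any energy appears: here the level is ωB97M-V/def2-TZVP//B3LYP-D3(BJ)/def2-SVP in the gas phase, energies are told in free energy (harmonic, 1 M) and a barrier is measured from the complex of the two partners, save where something else is named. The path runs in one stage. The climb along it comes out as a barrier of 21.1 kcal/mol above the complex of the two partners, in free energy (harmonic, 1 M) at ωB97M-V/def2-TZVP//B3LYP-D3(BJ)/def2-SVP in the gas phase. The blind forecast of 21.0 kcal/mol for the barrier in free energy (harmonic, 1 M) above the complex of the two partners at ωB97M-V/def2-TZVP//B3LYP-D3(BJ)/def2-SVP in the gas phase proved 0.1 kcal/mol too low, which counts as a hit. For the step from end to end, the calculation has a reaction energy of -24.9 kcal/mol between the minima at the two ends of the path, in free energy (harmonic, 1 M) at ωB97M-V/def2-TZVP//B3LYP-D3(BJ)/def2-SVP in the gas phase.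

Now look at the saddle point itself, one contact at a time. The optimised structure has C7-C1 at 2.16 Å at the transition state. The forecast of 2.17 Å for C7-C1 proved 0.01 Å too long, which counts as a hit. The carbon-oxygen contact comes out with O3-C8 at 2.24 Å. The forecast of 2.32 Å for O3-C8 proved 0.08 Å too long, which counts as a hit. For scale, the calculation has C7-C1 at 1.54 Å at the product end of the path and O3-C8 at 1.44 Å.

The last question needs a yardstick of its own: bond orders are Wiberg bond orders in the IAO basis and charges are IAO charges, at B3LYP-D3(BJ)/def2-SVP. The saddle point has C7-C1 with a bond order of 0.39 at the transition state and O3-C8 with a bond order of 0.26. The bonds already drawn in the partners stand there with C7-N2 with a bond order of 1.37, C1-C8 with a bond order of 1.45 and N2-O3 with a bond order of 1.20. Put as progress, C7-C1 has made 40% of its change in bond order, and O3-C8 has made 29% of its change in bond order. On average the two forming bonds stand at 34% of their change in bond order. The blind forecast that the transition state would be central does not hold: this is an early transition state.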